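How high is the barrier of the step `COC(=O)[C:6](C)=[N+:5]=[N-:4].CO[C:2]#[C:8]C>>COC(=O)[C@@:6]1(C)[N:5]=[N:4][C:2](OC)=[C:8]1C`, and what does the quoted number depend on?

On the diazo side, C6 carries a methyl group and an ester group and is bonded to N5, which is bonded to the terminal N4. On the alkyne, C2 carries a methoxy group and C8 a methyl group. The step drawn here, read from left to right, is a 1,3-dipolar cycloaddition of a diazo compound to an alkyne. Two bonds form, C6-C8 and N4-C2, and a ring of five atoms closes. C6-N5 drops to a single bond, and C8-C2 drops to a double bond.

The forecaster reasoned that two new bonds in exchange for one pi bond each from the alkyne and the diazo group should release energy. It expected the ring to gain some further stabilization from its nitrogen-nitrogen double bond. It reasoned that the loss of the conjugation of the diazo ester at C6 would take some energy back. The forecaster expected the ester group on C6 and the methoxy group on C2 to make the frontier orbital gap small. It expected the bending of the alkyne to work against this.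

Energies are given in electronic energy at ωB97M-V/def2-TZVP//B3LYP-D3(BJ)/def2-SVP in the gas phase and a barrier is counted from the separated molecules, unless something else is named. The climb to the saddle point comes out as a barrier of 20.4 kcal/mol at ωB97M-V/def2-TZVP//B3LYP-D3(BJ)/def2-SVP in the gas phase, in electronic energy, above the separated molecules. The blind forecast of 15.0 kcal/mol for the barrier in electronic energy above the separated molecules at ωB97M-V/def2-TZVP//B3LYP-D3(BJ)/def2-SVP in the gas phase proved 5.4 kcal/mol too low.

The level of theory is the next thing to vary. Level after level on the same structures (the saddle point and the minima on both sides, from B3LYP-D3(BJ)/def2-SVP), the barrier in electronic energy above the separated molecules in the gas phase reads 15.6 kcal/mol at B3LYP-D3(BJ)/def2-SVP, 14.8 kcal/mol at B3LYP-D3(BJ)/6-31G(d), 21.2 kcal/mol at ωB97X-D/6-311+G(d,p), 23.2 kcal/mol at ωB97X-D/def2-TZVP and 20.4 kcal/mol at ωB97M-V/def2-TZVP. Set against the level of the geometries, going from B3LYP-D3(BJ)/def2-SVP to B3LYP-D3(BJ)/6-31G(d)//B3LYP-D3(BJ)/def2-SVP, in electronic energy in the gas phase, moves the barrier, counted from the separated molecules, by 0.8 kcal/mol: the two values count as about the same. A change of functional is another matter: going from B3LYP-D3(BJ)/def2-SVP to ωB97X-D/6-311+G(d,p)//B3LYP-D3(BJ)/def2-SVP, in electronic energy in the gas phase, raises the barrier, counted from the separated molecules, by 5.6 kcal/mol. Likewise, going from B3LYP-D3(BJ)/def2-SVP to ωB97X-D/def2-TZVP//B3LYP-D3(BJ)/def2-SVP, in electronic energy in the gas phase, raises the barrier, counted from the separated molecules, by 7.6 kcal/mol.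

The step leads to the ring `COC(=O)[C@@]1(C)N=NC(OC)=C1C`. The path ends with a reaction energy of -53.4 kcal/mol at ωB97M-V/def2-TZVP//B3LYP-D3(BJ)/def2-SVP in the gas phase, in electronic energy, between the minima at the two ends of the path. The same path also shows a reaction energy of -46.9 kcal/mol at B3LYP-D3(BJ)/def2-SVP in the gas phase, in electronic energy, between the minima at the two ends of the path. The separated molecules give a reaction energy of -59.6 kcal/mol at ωB97M-V/def2-TZVP//B3LYP-D3(BJ)/def2-SVP in the gas phase, in electronic energy, between the separate, relaxed molecules of the two sides. The blind forecast of -42.0 kcal/mol for the reaction energy in electronic energy between the separate, relaxed molecules of the two sides at ωB97M-V/def2-TZVP//B3LYP-D3(BJ)/def2-SVP in the gas phase proved 17.6 kcal/mol too high.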